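Groups at the reacting atoms in `CCOC[CH2:5][C:2](=O)[CH:7]=[N+:3]=[N-:1]>>CCOC[CH2:5][CH:7]=[C:2]=O.[N:3]#[N:1]`: C7 is a diazo carbon with one hydrogen, bonded through N3 to the terminal N1, and it stands next to the carbonyl carbon C2. As drawn, from left to right, this step is a Wolff rearrangement. The left side is one molecule, a diazo ketone. N3 carries a formal plus charge and N1 a formal minus charge. C2 also carries the methylene C5, the end of a short chain: a second methylene, then an ether oxygen with an ethyl group on it. The right side is two molecules. One is the ketene `CCOC[CH2:5][CH:7]=[C:2]=O`, the other is dinitrogen `[N:3]#[N:1]`, built from N3 and N1, with no formal charges left on either atom. One bond forms and two break as drawn. C5-C2 breaks, which takes the methylene off the carbonyl carbon. C5-C7 forms, a new carbon-carbon bond that puts the chain on the former diazo carbon. C7-N3 breaks, drawn double on the left, and no bond joins the nitrogen pair to carbon on the right. C2-C7 rises to a double bond, and C2 is now the central ketene carbon, double-bonded to C7 and to its oxygen. N3-N1 rises to a triple bond.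

In this class one molecule becomes two; both reaction energies are taken between the separate, relaxed molecules of the two sides, the reactant side's energy being taken off the product side's; everything here is at B3LYP-D3(BJ)/def2-SVP in the gas phase, the geometries and harmonic frequencies too; 298.15 K, every species an ideal gas at 1 atm. A correction of -12.1 kcal/mol leads from this step's reaction energy of -22.1 kcal/mol in electronic energy to -34.2 kcal/mol in free energy. By itself the entropy term is -10.3 kcal/mol: each of the two products has translation and rotation of its own, where the one reactant had a single share; the rest of the correction, -1.8 kcal/mol, is zero-point energy and thermal enthalpy. Class aside, over 8,144 computed steps in which one molecule becomes two, none larger than 24 non-hydrogen atoms, the middle one of the corrections is -15.1 kcal/mol; four in five stay between -17.1 kcal/mol and -13.3 kcal/mol; a step of an unknown class can go by this: take 15.1 kcal/mol off its electronic reaction energy, give or take 2.0 kcal/mol. The margin is too narrow for some kinds of splitting, though, which take off about 18 kcal/mol. The 110 steps counted for this class have their median correction at -12.7 kcal/mol, and four in five of the corrections lie between -13.3 kcal/mol and -12.1 kcal/mol; the step told here stands at the upper end of that range. To estimate the reaction energy in free energy of a further step of this class, take 12.7 kcal/mol off its electronic reaction energy and allow 0.6 kcal/mol, as far as that range reaches from the median; the two margins come from how far the corrections scatter; the error of the level itself is in neither. For this step the coarser estimate is -37.2 kcal/mol, the computed value -34.2 kcal/mol: 3.0 kcal/mol away, outside the coarser rule's margin of 2.0 kcal/mol. The class's rule yields -22.1 kcal/mol less 12.7 kcal/mol, that is -34.8 kcal/mol, and leaves 0.6 kcal/mol to the computed -34.2 kcal/mol: inside the class's margin of 0.6 kcal/mol; on this step the class's rule is the closer of the two. This step's electronic reaction energy is better taken from ωB97M-V/def2-TZVP, which on the same geometries gives -33.1 kcal/mol.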